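`CC[c:2]1[n:3][n:11][cH:6][n:5][n:9]1.[CH:7]#[CH:1]`

Read from the drawing, C2 of the ring in `CC[c:2]1[n:3][n:11][cH:6][n:5][n:9]1` carries an ethyl group and C6 carries a hydrogen, and each of these two carbons stands between two ring nitrogens: N3 and N9 beside C2, N11 and N5 beside C6. The other molecule, `[CH:7]#[CH:1]`, is ethyne, with one hydrogen on each of C7 and C1. The step as a whole is drawn as `CC[c:2]1[n:3][n:11][cH:6][n:5][n:9]1.[CH:7]#[CH:1]>>CC[C@@:2]12[N:3]=[N:11][C@@H:6]([N:5]=[N:9]1)[CH:1]=[CH:7]2`.

The step drawn here, read from left to right, is a Diels-Alder reaction of an azine with an alkyne.

The ring molecule is a tetrazine, a six-membered ring of four nitrogen atoms and two carbon atoms, with the nitrogens in two adjacent pairs, N3 with N11 and N9 with N5. Two bonds form, C2-C7 and C6-C1. C7-C1 is a triple bond in ethyne and a double bond in the product, `CC[C@:2]12[CH:7]=[CH:1][C@H:6]([N:5]=[N:9]1)[N:11]=[N:3]2`. C2-N3, C2-N9, N5-C6 and N11-C6 each drop to a single bond, and N3-N11 and N9-N5 each rise to a double bond. In the product, C2 and C6 are bridgeheads linked by three bridges of two atoms each: N3 and N11, N9 and N5, C7 and C1.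

Every structure stays as optimised in the gas phase; a solvent model changes the energy alone; barriers are heights above the separated molecules; barriers are told in electronic energy, at B3LYP-D3(BJ)/def2-SVP. In a conductor-like polarizable continuum model of acetonitrile this step's barrier is 13.5 kcal/mol; in the SMD (solvation model based on density) continuum model of acetonitrile it is 14.7 kcal/mol; that makes a shift of +1.2 kcal/mol. Across the 57 steps counted in this class, the same change of model shifts the barrier by +2.0 kcal/mol in the median, and by +1.4 kcal/mol to +2.5 kcal/mol in eight of ten; this step belongs to those counted and lies below that span. Where a further step of this class comes in, add 2.0 kcal/mol to the value in the conductor-like model of acetonitrile, and the result estimates that step's barrier in the SMD model of acetonitrile, the margin being 0.6 kcal/mol, the span's greatest distance from the median; the margin takes up the spread of the shift: how near a continuum model comes to a real solvent is another matter. For the step at hand, 13.5 kcal/mol plus 2.0 kcal/mol gives 15.5 kcal/mol; computed in the SMD model of acetonitrile, the barrier is 14.7 kcal/mol; the two lie 0.8 kcal/mol apart, outside the margin; had nothing been added, 1.2 kcal/mol would lie between the two.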